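Notes to self on a double hydrogen transfer. Start with what the drawings show. The acceptor is `[H]/N=C\[C:5]#[CH:1]`: a terminal alkyne whose outer carbon C1 carries a hydrogen and whose inner carbon C5 carries the imine group. The donor is `C=[CH:3][CH3:7]`, plain propene: C3 is the middle carbon with one hydrogen, H3, and C7 is the methyl carbon, from which H7 is taken. With labels the whole thing is `[H]/N=C\[C:5]#[CH:1].C=[CH:3][CH3:7]>>C=[C:3]=[CH2:7].[H]/N=C\[CH:5]=[CH2:1]`.

Bookkeeping of the bonds. C3-H3 breaks and C7-H7 breaks on the propene side. H3-C5 forms and H7-C1 forms on the alkyne side. Between the two donor carbons, C7-C3 rises to a double bond, which leaves `C=[C:3]=[CH2:7]`. Between the two acceptor carbons, C5-C1 drops to a double bond, which leaves `[H]/N=C\[CH:5]=[CH2:1]`, where the new alkene sits next to the imine group. The reacting atoms C3, H3, C5, C1, H7 and C7 close a ring of six atoms at the transition state.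

What would one expect from the structures alone? The forecaster reasoned that both hydrogens travel within one cyclic arrangement, so the path should run in one stage with no intermediate. It reasoned that the cost on the donor side and the return on the acceptor side should roughly cancel, so the transition state was expected to be central. The forecaster argued that two strong bonds to hydrogen have to break with no heteroatom helping, so the barrier should be high. On the sequence, the forecaster judged the allylic C7-H7 bond to be weaker than the vinylic C3-H3 bond and thought C1 the more exposed acceptor carbon. H7-C1 was therefore expected to change before H3-C5.

Now the path itself. Conventions, once: the level is B3LYP-D3(BJ)/def2-SVP in the gas phase and the energies are given in electronic energy, unless something else is named; a barrier is counted from the complex of the two partners. Also, the bond orders are of Wiberg's kind, in the IAO basis and the charges are IAO charges.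

The place to look on the reactant side is the pair of hydrogens, each still sitting on its propene carbon, and how close each alkyne carbon has come. In the calculation, 26% into the stretch of the path in which the bonds change, the electronic energy at B3LYP-D3(BJ)/def2-SVP in the gas phase stands at 34.4 kcal/mol above the complex of the two partners; H3-C5 is 1.70 Å long (bond order 0.10), H7-C1 is 1.68 Å long (0.13), C3-H3 is 1.10 Å long (0.83), C7-H7 is 1.12 Å long (0.83).

Next thing to watch is each hydrogen between its old carbon and its new one, so compare the four lengths pairwise. Further on, 50% into that stretch the energy stands at 48.5 kcal/mol; H3-C5 is 1.44 Å long (bond order 0.39), H7-C1 is 1.25 Å long (0.60), C3-H3 is 1.29 Å long (0.53), C7-H7 is 1.50 Å long (0.34).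

Where does the top of the path lie? On that, the transition state comes at 48% of the stretch of the path in which the bonds change. For the position, the blind forecast that the transition state would be central holds: judged by how far the bond changes have come, the transition state is central.

How does each transfer stand at the top? For the H7 transfer, at the transition state, C7-H7 and H7-C1 are about equally far along. For the H3 transfer, C3-H3 and H3-C5 are about equally far along at the transition state. Across the two, H7-C1 is further along than H3-C5 at the transition state. The midpoints are worth noting as well: H7-C1 reaches half of its change at 45% of the stretch of the path in which the bonds change, while H3-C5 reaches half of its change at 53% of that stretch. As to the sequence along the path, the blind forecast that H7-C1 would change before H3-C5 along the path has the numbers leaning for it: they put H7-C1 ahead, though not by enough on every measure for a firm call. The forecast that the path would run in one stage holds: the path has a single stage.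

How high is it? The path tops out at a barrier in electronic energy above the complex of the two partners at B3LYP-D3(BJ)/def2-SVP in the gas phase that comes to 48.7 kcal/mol. A single point on the same geometry yields a barrier in electronic energy above the complex of the two partners at ωB97M-V/def2-TZVP//B3LYP-D3(BJ)/def2-SVP in the gas phase that comes to 58.2 kcal/mol. Regarding the height, the blind forecast of 50.0 kcal/mol for the barrier in electronic energy above the complex of the two partners at B3LYP-D3(BJ)/def2-SVP in the gas phase came out 1.3 kcal/mol too high, which counts as a hit.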